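A forecaster working from structures alone could see the atoms, their connections and the bonds that change, and had the level of theory and the medium, but no computed energy, length or charge. The reaction as drawn is `CC(C)(C)[N:2]=[N+:1]=[N-:3].N#C[C:5](C#N)=[CH2:7]>>CC(C)(C)[N:2]1[N:1]=[N:3][C:5](C#N)(C#N)[CH2:7]1`. As drawn, from left to right, this step is a 1,3-dipolar cycloaddition of an azide to an alkene. Partner A is `CC(C)(C)[N:2]=[N+:1]=[N-:3]`, which bears N1, N2 and N3, and partner B is `[CH2:7]=[C:5](C#N)C#N`, which bears C5 and C7. In partner A the tert-butyl group stands on N2, N1 is the central nitrogen and N3 is the terminal one. In partner B both cyano groups stand on C5, and C7 is a methylene end. Two new bonds are drawn, N2-C7 and N3-C5, and they close a ring of five atoms. In the same drawing N2-N1 and C7-C5 each drop to a single bond.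

The forecaster reasoned that the two cyano groups would strip electron density from the double bond. It reasoned that they would also push the largest empty-orbital coefficient onto C7. The forecaster assumed that the azide would act as the electron-rich partner, with its filled orbital concentrated on N2 and N3. The forecaster concluded that the main interaction should run between N2 and C7. N3-C5 was expected to trail, since it would have to reach the doubly substituted carbon. The forecaster expected N2-C7 to be short at the transition state and N3-C5 to be clearly longer. The forecaster judged the alkene to be strongly activated and the alkyl azide to be a reasonably nucleophilic dipole. From this pairing a small orbital energy gap and a low barrier were expected. The tert-butyl group was thought to add a small cost, since N2 would bond to the bare methylene carbon. The forecaster expected a strongly exothermic step, since two new bonds would form at the cost of one pi bond in each partner. An early transition state with long forming bonds should then be the outcome.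

The calculation begins with the course of the path. The path has a single stage. For the bond at the tert-butyl nitrogen, the calculated path has N2-C7 at 1.47 Å at the product end of the path and N2-C7 at 1.91 Å at the transition state. The forecast of 2.08 Å for N2-C7 proved 0.17 Å too long. Along the same path, the bond at the doubly substituted carbon appears as N3-C5 at 1.54 Å at the product end of the path and N3-C5 at 2.43 Å at the transition state. The forecast of 2.52 Å for N3-C5 proved 0.09 Å too long, which counts as a hit.

Lengths are one measure of the reacting bonds, and bond orders are another: the bond orders are of Wiberg's kind, in the IAO basis and the charges are IAO charges, at B3LYP-D3(BJ)/def2-SVP. The forming bonds stand at N2-C7 with a bond order of 0.48 at the transition state and N3-C5 with a bond order of 0.22. The bonds inherited from the partners stand at N2-N1 with a bond order of 1.40, C7-C5 with a bond order of 1.37 and N1-N3 with a bond order of 2.21. How far have the new bonds come? N2-C7 has made 49% of its change in bond order, and N3-C5 has made 24% of its change in bond order. The two forming bonds have made 36% of their change in bond order on average. At the transition state, N2-C7 is further along than N3-C5. The blind forecast that the transition state would be early holds: this is an early transition state.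

The next question is how electrons are shared between the two molecules. Partner A has given up 0.20 e of charge at the transition state, and partner B has taken up 0.20 e of charge at the transition state. On the atoms of the bond at the tert-butyl nitrogen, the reactant end of the path has N2 with a charge of -0.31 e at the reactant end of the path and C7 with a charge of -0.18 e. The transition state has N2 with a charge of -0.16 e at the transition state and C7 with a charge of -0.18 e.

Energies come next, and one convention applies to them: unless something else is named, barriers are counted from the separated molecules and given in electronic energy with zero-point energy, in the gas phase, at ωB97X-D/def2-TZVP//B3LYP-D3(BJ)/def2-SVP. The orbitals of the partners are the place to start, where the calculation has the HOMO of partner A at -6.9 eV at B3LYP-D3(BJ)/def2-SVP and the LUMO of partner B at -3.0 eV at B3LYP-D3(BJ)/def2-SVP. The gap from the HOMO of partner A to the LUMO of partner B at B3LYP-D3(BJ)/def2-SVP, 3.9 eV, is smaller than the gap from the HOMO of partner B to the LUMO of partner A at B3LYP-D3(BJ)/def2-SVP, 8.0 eV. Bringing each molecule into its transition-state shape has a price, and for the azide this is an electronic distortion energy of partner A of 15.4 kcal/mol at B3LYP-D3(BJ)/def2-SVP in the gas phase. The alkene has an electronic distortion energy of partner B of 9.2 kcal/mol at B3LYP-D3(BJ)/def2-SVP in the gas phase. Set against these stands an electronic interaction energy of -16.5 kcal/mol between the two distorted partners at the transition state at B3LYP-D3(BJ)/def2-SVP in the gas phase. The 15.4 kcal/mol of electronic energy to distort partner A, the 9.2 kcal/mol of electronic energy to distort partner B and the electronic interaction energy of -16.5 kcal/mol between them add up to the barrier of 8.1 kcal/mol in electronic energy above the separated molecules at B3LYP-D3(BJ)/def2-SVP in the gas phase. Across the whole step the calculation has a -15.6 kcal/mol reaction energy at ωB97X-D/def2-TZVP//B3LYP-D3(BJ)/def2-SVP in the gas phase, in electronic energy with zero-point energy, between the separate, relaxed molecules of the two sides. The height of the step comes out as a 15.2 kcal/mol barrier at ωB97X-D/def2-TZVP//B3LYP-D3(BJ)/def2-SVP in the gas phase, in electronic energy with zero-point energy, above the separated molecules. The blind forecast of 11.0 kcal/mol for the barrier in electronic energy with zero-point energy above the separated molecules at ωB97X-D/def2-TZVP//B3LYP-D3(BJ)/def2-SVP in the gas phase proved 4.2 kcal/mol too low.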